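In `C[N-:9][N+:7]#[C:8]C(F)(F)F.C[C:5](C)=[CH:6]C1CC1>>C[N:9]1[N:7]=[C:8](C(F)(F)F)[C@@H:6](C2CC2)[C:5]1(C)C` two bonds have to be made, C8-C6 and N9-C5, and none has to be broken. C8-N7 drops to a double bond and C6-C5 drops to a single bond. As drawn, from left to right, this step is a 1,3-dipolar cycloaddition of a nitrile imine to an alkene. On the left, C8 carries the trifluoromethyl group and is triply bonded to N7, which bears a formal positive charge; N9 bears a formal negative charge and a methyl group. In the alkene, C5 carries two methyl groups, while C6 carries one hydrogen and the cyclopropyl ring. On the right both formal charges are gone, and N9, N7, C8, C6 and C5 make up a five-membered ring.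

How high does the saddle point between these two sides stand, and how far does that number differ from one level of theory to the next? The saddle point, where the reacting atoms form a ring of five atoms, and the minima on both sides were optimised at B3LYP-D3(BJ)/def2-SVP, and each further level is a single point on those geometries. The level is B3LYP-D3(BJ)/def2-SVP in the gas phase, the energies are given in electronic energy and a barrier is counted from the separated molecules, unless something else is named.

The opening comparison keeps the basis set of the geometry's own level. In electronic energy in the gas phase, the change from B3LYP-D3(BJ)/def2-SVP to B3LYP/def2-SVP//B3LYP-D3(BJ)/def2-SVP raises the barrier, counted from the separated molecules, by 9.7 kcal/mol. The next single point differs from the geometry's own level in the basis set alone. In electronic energy in the gas phase, the change from B3LYP-D3(BJ)/def2-SVP to B3LYP-D3(BJ)/6-31G(d)//B3LYP-D3(BJ)/def2-SVP moves the barrier, counted from the separated molecules, by 0.6 kcal/mol: the two values count as about the same. Two further levels bring other functionals and other basis sets. In electronic energy in the gas phase, the change from B3LYP-D3(BJ)/def2-SVP to M06-2X/6-311+G(d,p)//B3LYP-D3(BJ)/def2-SVP raises the barrier, counted from the separated molecules, by 4.5 kcal/mol. The remaining comparison is the last of the four. In electronic energy in the gas phase, the change from B3LYP-D3(BJ)/def2-SVP to ωB97X-D/def2-TZVP//B3LYP-D3(BJ)/def2-SVP raises the barrier, counted from the separated molecules, by 7.1 kcal/mol.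

What are the barriers themselves, taken in the same order of levels? Keeping the structures of the saddle point and of the minima on both sides as B3LYP-D3(BJ)/def2-SVP gave them, the barrier in electronic energy above the separated molecules in the gas phase is 2.6 kcal/mol at B3LYP-D3(BJ)/def2-SVP, 12.3 kcal/mol at B3LYP/def2-SVP, 2.0 kcal/mol at B3LYP-D3(BJ)/6-31G(d), 7.1 kcal/mol at M06-2X/6-311+G(d,p) and 9.7 kcal/mol at ωB97X-D/def2-TZVP.

How far does the product side lie from the reactant side at each of these levels? On the geometry's own level the calculation arrives at a reaction energy that comes to -70.5 kcal/mol in electronic energy between the separate, relaxed molecules of the two sides at B3LYP-D3(BJ)/def2-SVP in the gas phase. The next single point yields a reaction energy that comes to -59.1 kcal/mol in electronic energy between the separate, relaxed molecules of the two sides at B3LYP/def2-SVP//B3LYP-D3(BJ)/def2-SVP in the gas phase. A change of basis set brings a reaction energy that comes to -69.9 kcal/mol in electronic energy between the separate, relaxed molecules of the two sides at B3LYP-D3(BJ)/6-31G(d)//B3LYP-D3(BJ)/def2-SVP in the gas phase. Of the two remaining levels, one yields a reaction energy that comes to -76.2 kcal/mol in electronic energy between the separate, relaxed molecules of the two sides at M06-2X/6-311+G(d,p)//B3LYP-D3(BJ)/def2-SVP in the gas phase. The other yields a reaction energy that comes to -71.8 kcal/mol in electronic energy between the separate, relaxed molecules of the two sides at ωB97X-D/def2-TZVP//B3LYP-D3(BJ)/def2-SVP in the gas phase.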